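`C[SiH:7](C)[CH2:3]/[CH:4]=[CH:2]/c1ccc(Cl)cc1>>C[SiH:7](C)[C@@H:2](c1ccc(Cl)cc1)[CH:4]=[CH2:3]`

`CC(C)C/[CH:2]=[CH:4]/[CH2:3][SiH:7](C)C>>CC(C)C[C@H:2]([CH:4]=[CH2:3])[SiH:7](C)C`

The two reactions shown share their class: either one, taken from left to right as drawn, is a 1,3-silyl shift of an allylsilane.

The single change between the two structures is the group on C2: the 4-chlorophenyl member carries a 4-chlorophenyl group there, and the isobutyl member carries an isobutyl group. On the left-hand side of each reaction stands an allylsilane in which Si7, bearing one hydrogen and two methyl groups, is bonded to the methylene carbon C3, while C2 and C4 are the two alkene carbons. On the right-hand side stands an isomer in which Si7 is bonded to C2, and C3 and C4 make up a terminal vinyl group on that same carbon. For both members, the right-hand side has a new bond, Si7-C2, and the Si7-C3 bond is lost. As drawn, C4-C2 drops to a single bond and C3-C4 rises to a double bond. The varied group is bonded directly to C2 on both sides, so it sits on an atom whose bonds change. On the left-hand side, that group stands next to C4 and further off from C3 and Si7. On the right-hand side, it stands next to Si7 and C4 and further off from C3.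

Lower means more negative or less positive, and a lower member is named only where the two differ by more than 1.0 kcal/mol; either member's reaction energy is a difference between the reactant and the product, each at its lowest located minimum: right-hand side less left-hand side; what is compared throughout is the electronic reaction energy at B3LYP-D3(BJ)/def2-SVP; the same structures, those optimised in the gas phase, are used in both media.

The reaction energies in the gas phase are 5.6 kcal/mol (the 4-chlorophenyl member) and 3.2 kcal/mol (the isobutyl member): the isobutyl member is lower in reaction energy by 2.4 kcal/mol.

In a conductor-like polarizable continuum model of toluene the reaction energy of the 4-chlorophenyl member is 5.6 kcal/mol and that of the isobutyl member 3.2 kcal/mol; the difference comes to 2.4 kcal/mol, and the lower value belongs to the isobutyl member.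

On paper, the isobutyl member's reaction forwards and the 4-chlorophenyl member's backwards add up to an exchange, whose energy is the isobutyl member's reaction energy less the 4-chlorophenyl member's.

From the gas phase to the conductor-like model of toluene, 0.0 kcal/mol is the shift of the 4-chlorophenyl member's reaction energy and 0.0 kcal/mol that of the isobutyl member's; the difference is -2.4 kcal/mol both times: unchanged to the tenth.

Within the class (241 counted pairs from 183 reactions), the median shift of a reaction energy is 0.1 kcal/mol in size, the median change of a difference 0.1 kcal/mol; eight in ten differences change by 0.3 kcal/mol or less; ranking is possible in the gas phase for 133 pairs: in the conductor-like model of toluene the ranking comes out the same in 127, opposite in none, too close to call in 6; this pair is part of that count.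

Given a further pair from this class, the difference in the conductor-like model of toluene can be put equal to the one in the gas phase, a rule that is off by 0.3 kcal/mol or less eight times out of ten; the ranking is kept in 127 of 133 ranked pairs; for a single reaction energy the median shift, 0.1 kcal/mol, is not above the 0.1 kcal/mol by which a difference changes; agreement between the two settings is counted; the accuracy of the continuum model is a separate matter.

The rule holds exactly here: the difference is the same to the tenth at both settings; the ranking is the same both times: the isobutyl member lies lower in the gas phase and in the conductor-like model of toluene.

How often such an estimate holds was counted on some computed cases of the class; for further cases it may hold less often.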